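On seeing the structures, the forecaster thought of a six-centre fragmentation. The reactant is `[H]/N=C(NC(C)=O)/C(N)=N\[H]`, with labels `[H]/N=[C:4](/[C:6](N)=N\[H])[NH:1][C:3](=O)[CH3:5]`. In it an acetyl group sits on N1, N1 is bonded to C4, and C4 is bonded to C6, which bears an amino and an imino group. The atoms H5, C5, C3, N1, C4 and C6 make up the ring of six reacting atoms. Between reactant and products, C5-H5 breaks, N1-C3 breaks, C4-C6 breaks, and C6-H5 forms. The product side holds three molecules: `C=C=O`, `[H]/N=C/N` and `N=C=N`.

The forecaster reasoned that six electrons shift around this ring in the manner of a pericyclic hydrogen shift. It reasoned further that two framework bonds, one between carbons and one between the acyl carbon and nitrogen, would have to be given up along with the bond to hydrogen. The forecaster judged that the three fragments would gain little stabilisation in return, since two of them are cumulenes. The step was therefore expected to cost much energy, and the barrier was expected to lie above those of ordinary sigmatropic hydrogen shifts. The forecaster thought that the groups on C6 and the oxygen on C3 would help only slightly. The transition state should then look like the products. The bond from C5 to H5 should be stretched there, and the hydrogen should stand somewhat closer to C6 than to C5.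

The geometry of the saddle point comes next. The calculation gives C6-H5 at 1.22 Å and C5-H5 at 1.72 Å and N1-C3 at 1.50 Å and C4-C6 at 2.21 Å at the transition state. For the two bonds to the hydrogen, C5-H5 at the transition state, 1.72 Å, is longer than C6-H5, 1.22 Å.

How far has each bond changed? On the measure used: the bond orders are of Wiberg's kind, in the IAO basis and the charges are IAO charges, at B3LYP-D3(BJ)/def2-SVP on the data set's geometries. At the hydrogen the calculation gives a C6-H5 bond order of 0.63 at the transition state and a C5-H5 bond order of 0.23. Of the two framework bonds, the bond order of C4-C6 at the transition state, 0.25, is smaller than that of N1-C3, 0.88. In shares of the change, C5-H5 stands at 76% of its change in bond order at the transition state, and C4-C6 stands at 74% of its change in bond order. The forming bond is described likewise: C6-H5 stands at 68% of its change in bond order. For the amide bond, N1-C3 stands at 20% of its change in bond order. Set against the carbon-carbon bond, at the transition state, N1-C3 is less advanced than C4-C6. Across the ring, on average the four forming and breaking bonds stand at 60% of their change in bond order at the transition state. For the two ring bonds that remain, the calculation gives a C5-C3 bond order of 1.31 and an N1-C4 bond order of 1.34. The charges at the two carbons of the acetyl group come out as C5 with a charge of -0.48 e and C3 with a charge of 0.38 e.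

The question of height remains. On the convention of the energies: the level is B3LYP-D3/TZVP in the gas phase and the energies are given in electronic energy, unless something else is named; a barrier is counted from the reactant as the data set optimised it on its own. The energies are the RGD1 data set's own, at B3LYP-D3/TZVP; the set assigned the saddle point to this reaction with a trained classifier and reports no path followed from it at a DFT level; bond orders and charges are ours, at B3LYP-D3(BJ)/def2-SVP on the data set's geometries. For the fragmentation the calculation gives a barrier of 101.0 kcal/mol in electronic energy at B3LYP-D3/TZVP in the gas phase (above the reactant as the data set optimised it on its own). The balance of the two sides is a reaction energy of 56.8 kcal/mol in electronic energy at B3LYP-D3/TZVP in the gas phase (between the molecules of the two sides, each as the data set optimised it on its own). For the back reaction of the three fragments the calculation gives a reverse barrier of 44.2 kcal/mol in electronic energy at B3LYP-D3/TZVP in the gas phase (above the separate products, each as the data set optimised it on its own).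

The verdicts can now be set out item by item. On the height: the blind forecast of 57.0 kcal/mol for the barrier in electronic energy at B3LYP-D3/TZVP in the gas phase (above the reactant as the data set optimised it on its own) came out 44.0 kcal/mol too low. On the forming bond to hydrogen: the blind forecast of 1.34 Å for C6-H5 at the transition state came out 0.12 Å too long, which counts as a hit. On the breaking bond to hydrogen: the forecast of 1.42 Å for C5-H5 came out 0.30 Å too short. On the look of the saddle point: the blind forecast that the transition state would be late does not hold: the saddle point is central.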